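Bonds to make and bonds to break, with the labels as drawn: `O=c1o[cH:8][cH:7][cH:2][cH:4]1.N#Cc1ccc([CH:6]=[CH2:9])cc1>>N#Cc1ccc([C@@H:6]2[C@@H:8]3OC(=O)[C@@H:4]([CH:2]=[CH:7]3)[CH2:9]2)cc1`. The step drawn here, read from left to right, is a Diels-Alder reaction of a 2-pyrone with an alkene.

Two bonds have to be made: C4-C9 and C8-C6. Nothing on the list breaks outright; the other four changes are changes of bond order.

The pyrone is a six-membered ring. Going round from the ring oxygen: C8, C7, C2, C4, then the carbonyl carbon, which closes back onto that oxygen. Each of the four labelled carbons carries one hydrogen. C8 is bonded to the ring oxygen and C4 to the carbonyl carbon. Written with localised bonds, the ring has C4-C2 and C7-C8 as double bonds with C2-C7 single between them, so this is the diene, and its ends are C4 and C8.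

The alkene partner is a styrene. C6 carries one hydrogen and a benzene ring with a cyano group para to the vinyl group; C9 is the methylene end. The benzene ring and the cyano group stand outside the list of bond changes.

C4-C9 forms between the diene end next to the carbonyl carbon and the methylene end. C8-C6 forms between the diene end next to the ring oxygen and the alkene carbon that bears the aryl group. C4-C2 drops to a single bond, C7-C8 drops to a single bond, and C9-C6 drops to a single bond. C2-C7 rises to a double bond.

New in the product is a six-membered carbocycle made of C4, C9, C6, C8, C7 and C2, and with it a bicycle: the ring oxygen and the carbonyl carbon now form a lactone bridge across C4 and C8. C8 bears a hydrogen, the ring oxygen, C7 and C6. C4 bears a hydrogen, the carbonyl carbon, C2 and C9. C6 keeps its hydrogen and aryl group, and C9 its two hydrogens.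

In this class two molecules meet at the saddle point; level, geometries and harmonic frequencies: B3LYP-D3(BJ)/def2-SVP; ideal gases, 298.15 K, 1 atm each; barriers count from the separated molecules. A Gibbs free energy of activation adds to the electronic barrier the changes in zero-point energy, thermal enthalpy and, times minus the temperature, entropy. This reaction's barrier: 14.8 kcal/mol in electronic energy, 30.4 kcal/mol in free energy; the correction is +15.6 kcal/mol. The entropy term alone comes to +14.8 kcal/mol: at the saddle point two molecules move as one unit, and free motion has turned into vibration. 34 reactions counted for the class: a median correction of +15.5 kcal/mol, four in five between +14.8 kcal/mol and +16.1 kcal/mol; here it lies inside that range. What to try on a further reaction of the class: add 15.5 kcal/mol, allow a margin of 0.7 kcal/mol; at least four cases in five stayed inside that. This reaction's own sum, 30.3 kcal/mol, misses the computed 30.4 kcal/mol by 0.1 kcal/mol: inside the margin.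

How often such an estimate holds was counted on some computed cases of the class; for further cases it may hold less often.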